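Question: how high is the barrier of the step below at three levels of theory, and how far do the numbers differ from one level to another?

In `C=[C:7](C)[O:1][CH2:8]/[N:9]=C/O>>[O:1]=[CH2:8].C=[C:7](C)/[N:9]=C\O`, C7 carries a methylene end and a methyl group and is bonded to O1. O1 is bonded to the methylene carbon C8, and C8 to N9, whose double bond runs to a carbon bearing a hydroxyl group. Reading across the arrow, C7-N9 forms, C7-O1 breaks, C8-N9 breaks, and C8-O1 rises to a double bond. C8 and O1 leave as `C=O`. C7 keeps its methylene end and its methyl group in `C=[C:7](C)/[N:9]=C\O`, where it is bonded to N9.

At the saddle point the reacting atoms form a ring of four atoms. This saddle point and the minima on both sides were optimised at B3LYP-D3(BJ)/def2-SVP, and each other level is a single point on those geometries. What height does the barrier have at each level, and what reaction energy goes with it?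

For the answer, energies are given in electronic energy at B3LYP-D3(BJ)/def2-SVP in the gas phase, unless something else is named, and a barrier is counted from the minimum at the reactant end of the path. On its own optimised structures the step faces a barrier in electronic energy above the minimum at the reactant end of the path at B3LYP-D3(BJ)/def2-SVP in the gas phase that comes to 65.6 kcal/mol. A single point on those structures brings a barrier in electronic energy above the minimum at the reactant end of the path at M06-2X/def2-TZVP//B3LYP-D3(BJ)/def2-SVP in the gas phase that comes to 68.7 kcal/mol. The next single point brings a barrier in electronic energy above the minimum at the reactant end of the path at ωB97M-V/def2-TZVP//B3LYP-D3(BJ)/def2-SVP in the gas phase that comes to 66.2 kcal/mol.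

Now the two ends of the path. Between them the calculation finds a reaction energy of 10.8 kcal/mol in electronic energy between the minima at the two ends of the path at B3LYP-D3(BJ)/def2-SVP in the gas phase. The first single point gives a reaction energy of 14.4 kcal/mol in electronic energy between the minima at the two ends of the path at M06-2X/def2-TZVP//B3LYP-D3(BJ)/def2-SVP in the gas phase. The second yields a reaction energy of 12.4 kcal/mol in electronic energy between the minima at the two ends of the path at ωB97M-V/def2-TZVP//B3LYP-D3(BJ)/def2-SVP in the gas phase.

How far does each barrier lie from the value at the geometry's own level? Taking the levels in the same order, in electronic energy in the gas phase, the change from B3LYP-D3(BJ)/def2-SVP to M06-2X/def2-TZVP//B3LYP-D3(BJ)/def2-SVP raises the barrier, counted from the minimum at the reactant end of the path, by 3.2 kcal/mol. For the remaining level, in electronic energy in the gas phase, the change from B3LYP-D3(BJ)/def2-SVP to ωB97M-V/def2-TZVP//B3LYP-D3(BJ)/def2-SVP moves the barrier, counted from the minimum at the reactant end of the path, by 0.7 kcal/mol, which counts as about the same.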